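`Cl[C:10]1=[C:3](c2ccccn2)[O:8][C:1](=[O:5])[C:9]1=[O:6]`

As drawn, the five-membered ring of the reactant carries a chlorine atom on C10 and a pyridine ring on C3, attached through the pyridine carbon next to its nitrogen: `Cl[C:10]1=[C:3](c2ccccn2)[O:8][C:1](=[O:5])[C:9]1=[O:6]>>[O+:5]#[C-:1].Cl[C:10]([C:3](c1ccccn1)=[O:8])=[C:9]=[O:6]`. As drawn, from left to right, this step is a loss of carbon monoxide from a furan-2,3-dione to an alpha-oxoketene.

The ring of `[O:5]=[C:1]1[O:8][C:3](c2ccccn2)=[C:10](Cl)[C:9]1=[O:6]` runs through C10, C3, O8, C1 and C9. C10 and C3 share the one carbon-carbon double bond of that ring. O8 is the ring oxygen, bonded to C3 on one side and to C1 on the other. C1 is a carbonyl carbon bearing O5, and its neighbour C9 is a second carbonyl carbon bearing O6. The two carbonyl groups therefore stand side by side in the ring, and C9 closes the ring to C10, the carbon with the chlorine atom. C1 has three neighbours as drawn: O5, O8 and C9.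

Two bonds break, and both are at C1: O8-C1 and C1-C9. With them the ring opens, and C1 departs with O5 as `[C-:1]#[O+:5]`, a separate molecule. C1-O5, a double bond in the reactant, rises to the triple bond of carbon monoxide, drawn with a formal negative charge on C1 and a formal positive charge on O5. The other product, `[O:6]=[C:9]=[C:10](Cl)[C:3](=[O:8])c1ccccn1`, is an open chain. O8-C3 rises to a double bond, and C3 is now a carbonyl carbon bearing O8 and the pyridine ring. C10-C3 drops to a single bond. C9-C10 rises to a double bond, and C9, drawn with its double bond to O6 on both sides of the reaction, is now the central carbon of the ketene unit. C10 bears the chlorine atom and stands between C3 and C9.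

Barriers from the reactant at its lowest located minimum, in electronic energy, in the gas phase, on geometries optimised at B3LYP-D3(BJ)/def2-SVP. This step's barrier is 35.4 kcal/mol at B3LYP/def2-SVP and 34.8 kcal/mol at B3LYP-D3(BJ)/def2-SVP: it moves by -0.6 kcal/mol. The 219 steps of its class computed alike show -0.5 kcal/mol in the median for that change, eight of ten between -1.0 kcal/mol and -0.2 kcal/mol: this step lies inside that span. Between B3LYP/def2-SVP and B3LYP-D3(BJ)/def2-SVP the class's median move is small, -0.5 kcal/mol: on a next step of this class computed alike it is the allowance that counts: 0.5 kcal/mol around the barrier at B3LYP/def2-SVP with the median added, as in eight of ten or more of these steps. Tried on this step: 34.9 kcal/mol expected, 34.8 kcal/mol found at B3LYP-D3(BJ)/def2-SVP: off by 0.1 kcal/mol, inside the allowance.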